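The question is which bonds change in the step `CN(C)[C:8]([N-:2][N+:5]#[C:6]C)=[O:9]>>CN(C)[c:8]1[n:2][n:5][c:6](C)[o:9]1`, and what its barrier tells about a further step of its class. As drawn, from left to right, this step is a ring closure of an N-acyl nitrile imine to a 1,3,4-oxadiazole. C8 carries a dimethylamino group, a double bond to O9 and a single bond to N2, while C6 carries a methyl group. N2 bears the negative formal charge, and its neighbour N5 bears the positive one and is joined to C6 by a triple bond. The reactant is an open chain, and the product is a five-membered ring of two carbons, two nitrogens and one oxygen, with no formal charges. The new bond C6-O9 closes this ring. C8-O9 drops to a single bond and N2-C8 rises to a double bond. C6-N5, a triple bond in the reactant, is a double bond in the product, drawn with alternating bonds. A solvent model enters by single points alone, on the geometries optimised in the gas phase; as its zero a barrier has the reactant at its lowest located minimum; the barriers told here are electronic energies, all at B3LYP-D3(BJ)/def2-SVP. This step has a barrier of 8.9 kcal/mol in the gas phase and one of 10.6 kcal/mol in a conductor-like polarizable continuum model of acetonitrile, a shift of +1.7 kcal/mol with the change of medium. Looking at all 134 counted steps of this class, the median of the shifts is +1.5 kcal/mol, and +0.6 kcal/mol to +1.9 kcal/mol is the span of eight in ten; this step, itself counted, lies within that span. Where a further step of this class comes in, the class's rule gives that step's barrier in the conductor-like model of acetonitrile as the one in the gas phase plus 1.5 kcal/mol, in most cases within 0.9 kcal/mol (so far does the span reach from its median); no error of a continuum model is in that margin, only the spread of the shift; more than half of the median shift is margin here (0.9 kcal/mol of 1.5 kcal/mol): the direction carries to a further step, the size much less so. For the step at hand, 8.9 kcal/mol plus 1.5 kcal/mol gives 10.4 kcal/mol, and the calculation in the conductor-like model of acetonitrile has 10.6 kcal/mol, so that 0.2 kcal/mol lies between the two, inside the margin; the barrier in the gas phase, left as it is, lies 1.7 kcal/mol from the value computed in the conductor-like model of acetonitrile.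

How often such an estimate holds was counted on some computed cases of the class; for further cases it may hold less often.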